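`C[CH2:4][OH:8].C1COC(C[CH:3]=[O:6])O1>>C[CH:4]=[O:8].C1COC(C[CH2:3][OH:6])O1`

`C[CH2:4][OH:8].c1cc(C[CH:3]=[O:6])ccn1>>C[CH:4]=[O:8].c1cc(C[CH2:3][OH:6])ccn1`

The two reactions shown share their class: either one, taken from left to right as drawn, is an uncatalysed transfer of two hydrogens from an alcohol to a carbonyl group.

Ethanol stands on the left-hand side of the 1,3-dioxolan-2-yl member and of the 4-pyridyl member alike, with H4 on C4 and H8 on O8, and acetaldehyde stands on the right-hand side of each. The second molecule on the left-hand side is in each case an aldehyde, with C3 as its carbonyl carbon and O6 as its carbonyl oxygen; the corresponding primary alcohol stands on the right-hand side. The right-hand side has two bonds that the left-hand side lacks, H4-C3 and H8-O6. Two bonds of the left-hand side are gone, H4-C4 and O8-H8. C4-O8 rises to a double bond, and C3-O6 drops to a single bond. The group that is changed is the substituent on the methylene carbon attached to C3. In the 1,3-dioxolan-2-yl member it is a saturated five-membered ring with two oxygens, bonded through the carbon between them; in the 4-pyridyl member it is a six-membered ring with one nitrogen, bonded through the ring carbon opposite that nitrogen. On both sides of both reactions, one methylene carbon separates the group from C3.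

For both members the reaction energy is taken between the separate, relaxed molecules of the two sides, right-hand side less left-hand side; structures are not part of the comparison: reactants and products are those of B3LYP-D3(BJ)/def2-SVP, and so are the harmonic frequencies; only the kind of energy changes; level and medium stay B3LYP-D3(BJ)/def2-SVP and the gas phase; lower means more negative or less positive, and a lower member is named only where the two differ by more than 1.0 kcal/mol; each free energy is that of ideal gases at 1 atm and 298.15 K. In electronic energy the reaction energy of the 1,3-dioxolan-2-yl member is -4.6 kcal/mol and that of the 4-pyridyl member -3.3 kcal/mol, so that the 1,3-dioxolan-2-yl member lies 1.3 kcal/mol lower. The reaction energies in free energy are -3.8 kcal/mol (the 1,3-dioxolan-2-yl member) and -2.4 kcal/mol (the 4-pyridyl member); the two differ by 1.4 kcal/mol, with the 1,3-dioxolan-2-yl member the lower. The 4-pyridyl member's reaction energy less the 1,3-dioxolan-2-yl member's equals the energy of an exchange on paper, in which the 4-pyridyl member's reaction runs forwards and the 1,3-dioxolan-2-yl member's backwards. The 1,3-dioxolan-2-yl member's reaction energy shifts by +0.8 kcal/mol between electronic energy and free energy; the 4-pyridyl member's shifts by +0.9 kcal/mol; the difference reads +1.3 kcal/mol in electronic energy and +1.4 kcal/mol in free energy and so changes by 0.1 kcal/mol. For this class the count runs over 242 pairs, which draw on 215 reactions: this change of the kind of energy shifts a reaction energy by 0.9 kcal/mol and the difference within a pair by 0.4 kcal/mol, median sizes; in eight pairs out of ten the difference changes by at most 0.9 kcal/mol; 153 pairs can be ranked in electronic energy, and in free energy the ranking is unchanged in 142, reversed in none and lost, as too close, in 11; that count includes this pair. If a further pair from the class is to be judged, the difference in free energy can be put equal to the one in electronic energy, a rule that is off by 0.9 kcal/mol or less eight times out of ten; the lower member stays the lower in 142 of 153 pairs that can be ranked; single reaction energies are shifted at least twice as much, 0.9 kcal/mol against 0.4 kcal/mol in the median; the counts compare one setting with the other and give no verdict on the harmonic treatment. This pair's own difference changes by 0.1 kcal/mol between the two settings, within the rule's 0.9 kcal/mol; and the 1,3-dioxolan-2-yl member keeps the lower reaction energy from electronic energy to free energy.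

How often such an estimate holds was counted on some computed cases of the class; for further cases it may hold less often.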